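`COc1ccc([C:7]([O:5][CH2:2][CH:8]=[CH2:4])=[S:6])cc1`

S6-C4 has to be made and O5-C2 has to be broken in `COc1ccc([C:7]([O:5][CH2:2][CH:8]=[CH2:4])=[S:6])cc1>>COc1ccc([C:7](=[O:5])[S:6][CH2:4][CH:8]=[CH2:2])cc1`.

The step drawn here, read from left to right, is a concerted [3,3] rearrangement of an O-allylic thiono compound to the S-allylic thiolo compound.

What is the starting molecule? It is `[CH2:4]=[CH:8][CH2:2][O:5][C:7](=[S:6])c1ccc(OC)cc1`. The carbon C7 bears a benzene ring with a methoxy group para to C7, a double bond to S6 and a single bond to O5. O5 carries a chain of three carbons: C2 is a methylene group bonded to O5, C8 bears one hydrogen and is joined to C2 by a single bond and to C4 by a double bond, and C4 is a methylene end.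

Which atoms meet? S6 is bonded to C7 alone, and C4 stands at the other end of the chain from O5. S6-C4 forms between these two atoms, and O5-C2 breaks.

Which other bonds change? C7-O5 rises to a double bond and S6-C7 drops to a single bond. C2-C8 rises to a double bond and C8-C4 drops to a single bond.

What is new in the product? In `[CH2:2]=[CH:8][CH2:4][S:6][C:7](=[O:5])c1ccc(OC)cc1`, S6 links C7 to C4, O5 is bonded to C7 alone, and C2 is now the methylene end.

What shape do the reacting atoms take? At the saddle point S6, C7, O5, C2, C8 and C4 form a ring of six atoms, a chair.

One level throughout, B3LYP-D3(BJ)/def2-SVP, geometries and harmonic frequencies included; 298.15 K, an ideal gas at 1 atm; in this class one molecule passes through the saddle point; each barrier is taken from the reactant at its lowest located minimum.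

The Gibbs free energy of activation is the electronic barrier plus the changes in zero-point energy and thermal enthalpy, plus the entropy term, which is minus the temperature times the change in entropy.

For this step the calculation gives 28.6 kcal/mol in electronic energy and 28.3 kcal/mol in free energy: its correction is -0.3 kcal/mol.

Counted over 236 of the class's steps, the correction has a median of -0.9 kcal/mol; the middle four fifths reach from -1.6 kcal/mol to -0.1 kcal/mol; the step told here lies inside that range.

A margin of 0.8 kcal/mol around the electronic barrier less 0.9 kcal/mol took in at least four in five of these steps: keep it for a further step.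

28.6 kcal/mol less 0.9 kcal/mol leaves 27.7 kcal/mol; computed: 28.3 kcal/mol; the gap, 0.6 kcal/mol, lies inside the margin.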